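The question is what exchanging the 3-methoxyphenyl group for the difluoromethyl group does to the transfer of a hydrogen from sulfur to silicon, and what the exchange does at the transition state. The two steps as drawn are `COc1cccc(CC[S@@H+:5][SiH2-:2])c1>>COc1cccc(CC[S:5][SiH3:2])c1` for the 3-methoxyphenyl member and `FC(F)CC[S@@H+:5][SiH2-:2]>>FC(F)CC[S:5][SiH3:2]` for the difluoromethyl member. In each reactant, S5 bears H5, Si2 and the chain, and it has a formal positive charge. Si2 bears two hydrogens and has a formal negative charge. The bond Si2-H5 forms and the bond S5-H5 breaks, and both formal charges are gone in the product.

The varied group stands on neither reacting atom and on no neighbour of one: two methylene groups lie between it and S5. Does a change at that distance reach the barrier? Does it alter how far each reacting bond has come at the transition state? Does it alter where the step ends?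

Unless the sentence names something else, read every energy as electronic energy at ωB97M-V/def2-TZVP on geometries from B3LYP-D3(BJ)/def2-SVP in the gas phase and every barrier as measured from the reactant at its lowest located minimum. For the barrier, from the 3-methoxyphenyl member to the difluoromethyl member the barrier in electronic energy above the reactant at its lowest located minimum at ωB97M-V/def2-TZVP//B3LYP-D3(BJ)/def2-SVP in the gas phase goes down by 1.8 kcal/mol, from 20.7 kcal/mol to 18.9 kcal/mol.

Now the two transition states. The bond orders are of Wiberg's kind, in the IAO basis, at B3LYP-D3(BJ)/def2-SVP. The chain that carries the varied group is bonded to S5. The bond to ask about next is therefore the one that S5 gives up. In the calculation, S5-H5 has made 60% of its change in bond order at the transition state of the 3-methoxyphenyl member, and S5-H5 has made 55% of its change in bond order at the transition state of the difluoromethyl member.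

How does the new bond to silicon stand beside it in each member? For the aryl chain, S5-H5 and Si2-H5 are about equally far along at the transition state of the 3-methoxyphenyl member. The fluorinated chain has its own answer: at the transition state of the difluoromethyl member, Si2-H5 and S5-H5 are about equally far along. Setting the two saddle points side by side, the two members are about the same in the mean share of their change in bond order that the two forming and breaking bonds have made, the share of its change in bond order that Si2-H5 has made and the synchronicity, all at the transition state.

Where does each step end? The products are `COc1cccc(CCS[SiH3])c1` and `FC(F)CCS[SiH3]`, each with three hydrogens on silicon. For this end of the path, the reaction energy in electronic energy between the reactant and the product, each at its lowest located minimum at ωB97M-V/def2-TZVP//B3LYP-D3(BJ)/def2-SVP in the gas phase for the 3-methoxyphenyl member, -44.8 kcal/mol, and that for the difluoromethyl member, -45.5 kcal/mol, are about the same.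

Back at the barriers, the barrier in electronic energy above the reactant at its lowest located minimum at B3LYP-D3(BJ)/def2-SVP in the gas phase for the 3-methoxyphenyl member, 16.1 kcal/mol, and that for the difluoromethyl member, 15.1 kcal/mol, are about the same.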